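We start at the left of the board with `C[C:12](=O)[OH:4].O=[C:7](O)[NH2:5]>>C[C:12](=O)[NH2:5].O=[C:7](O)[OH:4]`. Four atoms carry labels, two in each molecule. C12 is the carbonyl carbon of acetic acid, `C[C:12](=O)[OH:4]`: it bears a methyl group, a doubly bonded oxygen and the hydroxyl oxygen O4. O4 is bonded to C12 and to one hydrogen. C7 is the carbonyl carbon of carbamic acid, `O=[C:7](O)[NH2:5]`: it bears a doubly bonded oxygen, an unlabelled hydroxyl group and the amino nitrogen N5. N5 carries two hydrogens. In each molecule, then, we have a carbonyl carbon with one labelled group on it, a hydroxyl group here and an amino group there.

What the drawing shows is a swap of these two groups. C12-N5 forms and O4-C7 forms; C12-O4 breaks and C7-N5 breaks. The amino group ends up on the carbon that bears the methyl group, and we have acetamide, `C[C:12](=O)[NH2:5]`. The hydroxyl group ends up on C7, which now bears two hydroxyl groups and a doubly bonded oxygen: carbonic acid, `O=[C:7](O)[OH:4]`. The hydrogens stay where they are: O4 keeps its one and N5 keeps its two. The methyl group and both doubly bonded oxygens are drawn the same way on both sides of the arrow. At the saddle point the reacting atoms C12, N5, C7 and O4 form a ring of four atoms. Two molecules go in and two come out.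

Next to it we draw `[O:8]1[CH:6]=[CH:11][O:3][NH:13]1>>[CH:6]#[CH:11].[O-:8][NH+:13]=[O:3]`. Here all five labelled atoms belong to one molecule, `[O:8]1[CH:6]=[CH:11][O:3][NH:13]1`, a ring of five members with nothing on it but hydrogen. C6 and C11 are the two carbons of a carbon-carbon double bond, each with one hydrogen. O8 is the ring oxygen on C6, and O3 is the ring oxygen on C11. N13 is bonded to both oxygens and carries one hydrogen.

C11-O3 breaks and C6-O8 breaks, and the ring comes apart into two fragments. The two carbons leave as acetylene, `[CH:6]#[CH:11]`, where the bond between them is drawn triple. The other fragment, `[O-:8][NH+:13]=[O:3]`, holds N13 with its hydrogen and the two oxygens. N13-O3 rises to a double bond, N13 is drawn with a formal positive charge and O8 with a formal negative one. The starting ring is drawn with no formal charge at all. The reacting atoms form a ring of five atoms at the saddle point. One molecule goes in and two come out.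

Now we step back and read the two drawings against each other. Both are built from carbon, nitrogen, oxygen and hydrogen alone. In both, two bonds break, a carbon-oxygen bond among them, and in both two molecules stand on the product side. They part in much else. The swap forms two new bonds for the two that break, while the ring opening forms none. The swap leaves its carbonyl groups untouched and is neutral atom by atom on both sides, while the ring opening ends in a triple bond and a charge-separated drawing. The ring of reacting atoms counts four in one case and five in the other. We also see carbon-nitrogen bonds on both sides of the swap, and the five-membered ring has nitrogen bonded to oxygen and hydrogen alone.

Counting what goes in and looking for hydrogens among the reacting atoms, two molecules go into the first reaction, one into the second reaction; in neither is a hydrogen among the atoms whose bonds form or break.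

The level is ωB97M-V/def2-TZVP on geometries from B3LYP-D3(BJ)/def2-SVP in the gas phase throughout; the first reaction's barriers are counted from the separated molecules, the second's from the minimum at the reactant end of the path. Temperature 298.15 K; zero-point and thermal terms from a frequency calculation at B3LYP-D3(BJ)/def2-SVP. From electronic energy to free energy, the first reaction's barrier in kcal/mol reads 55.8 (electronic energy), 56.6 (zero-point energy added), 55.5 (enthalpy), 70.2 (free energy, harmonic, 1 atm), 68.3 (free energy, low modes after Grimme, 1 M). For the second reaction, in kcal/mol: 56.3 in electronic energy, 53.6 with zero-point energy, 53.9 as an enthalpy, 53.2 as a free energy (harmonic, 1 atm), 53.2 as a free energy (low modes after Grimme, 1 M). From 1 atm to 1 M: the first reaction's free-energy barrier, in which two molecules become one saddle point, falls by 1.9 kcal/mol at 298.15 K (RT ln 24.46); the second reaction's, in which one species goes in, stays as it is. Apart from the standard state, the last step moves the first reaction's barrier by 0.0 and the second's by 0.0 kcal/mol: the low modes' treatment after Grimme.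

For the group swap and the ring opening side by side, in electronic energy the two barriers lie within 1.0 kcal/mol of each other; in free energy (low modes after Grimme, 1 M) the first reaction's is the higher by 15.1 kcal/mol. Between the two acids on the left of the board and the five-membered ring on the right, zero-point energy shifts the second reaction's barrier by -2.7 and the first reaction's by +0.8 kcal/mol; 3.5 kcal/mol lies between the two steps, and the lower one is the second reaction's. Now we count the molecules that go in, two against one: going from enthalpy to free energy (harmonic, 1 atm) moves the first reaction's barrier by +14.7 and the second reaction's by -0.7 kcal/mol: the first reaction's step is the higher by 15.4 kcal/mol. Acetic acid and carbamic acid are two molecules that are one structure at the saddle point, joined where C12-N5 forms and O4-C7 forms. Of the first reaction's step of +14.7 kcal/mol from enthalpy to free energy (harmonic, 1 atm), translation gives +10.8, rotation +5.8, the vibrations -1.9 kcal/mol. The ring of the second reaction is one molecule and is still one structure at its saddle point, while C11-O3 breaks and C6-O8 breaks. Of the second reaction's step of -0.7 kcal/mol from enthalpy to free energy (harmonic, 1 atm), translation gives 0.0, rotation -0.2, the vibrations -0.5 kcal/mol. On the board we write the whole-molecule parts under each drawing: of the two steps from enthalpy to free energy, the motion of whole molecules (translation and rotation) gives +16.6 in the first reaction and -0.2 kcal/mol in the second reaction: in the first reaction the vibrations give back a part of what the lost motion costs. Looking beyond our board, as in 100 of 100 pairs of this kind, the reaction from two molecules has the higher step from enthalpy to free energy. Where two molecules must meet, the saddle point has less freedom of motion than the separate molecules; the entropy lost, times the temperature, adds to the free-energy barrier.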